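`[H]/N=[C:7]1\OC(=O)[N:5]=[C:3]1N`

I start with the ring of three atoms in which bonds form and break: C7, C3 and N5. In the reactant `[H]/N=[C:7]1\OC(=O)[N:5]=[C:3]1N` these atoms sit in a five-membered ring. C7 carries the exocyclic imine and the ring oxygen. C3 carries the amino group and is drawn with a double bond to N5. N5 is joined on its other side to the carbonyl carbon.

Now the product, `[H]/N=[C:7]1\OC(=O)[N:5]1[C-:3]=[NH2+]`. I compare atom by atom. C7 is now bonded to N5. C7 and C3 are no longer bonded. C3 hangs outside the ring, attached to N5, with a formal negative charge, and its nitrogen bears the formal positive charge. The ring of the product has four members: C7, the oxygen, the carbonyl carbon, N5.

So I write the changes down. C7-N5 forms. C7-C3 breaks. C3-N5 drops to a single bond, and the bond from C3 to its amino nitrogen rises to a double bond. C7 trades one neighbour for another, and all three atoms stay linked in a triangle while it does so.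

My questions. Where do the atoms stand at the reactant end of the stretch in which the bonds change, and what is the energy there? Where on the path is the transition state? How high is the barrier? Does the change come in one stage or in several? And where do the atoms stand at the product end?

I fix the conventions and commit to them. For the energies, barriers are counted from the minimum at the reactant end of the path; unless something else is named they are given in electronic energy, in the gas phase, at B3LYP-D3(BJ)/def2-SVP. For the bonds, by bond order is meant the Wiberg bond order in the IAO basis, by charge the IAO charge.

I begin at the reactant end and look at the two distances from C7. The calculation finds that at 3% of the stretch of the path in which the bonds change the electronic energy at B3LYP-D3(BJ)/def2-SVP in the gas phase is 58.9 kcal/mol above the minimum at the reactant end of the path, with C7-N5 at 2.01 Å (bond order 0.10), C7-C3 at 1.57 Å (0.90).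

Next I ask about the shape of the path. Here along the path the bonds change in one stage. I mark each bond on it: C7-N5 reaches half of its change at 49% of the stretch of the path in which the bonds change, and C7-C3 reaches half of its change at 51% of that stretch.

Now the top. I want its place on the path. In the computed path the transition state lies at 54% of that stretch. As a verdict on that place, judged by how far the bond changes have come, the transition state is central.

How high is it? The saddle point stands for a 99.3 kcal/mol barrier in electronic energy above the minimum at the reactant end of the path at B3LYP-D3(BJ)/def2-SVP in the gas phase. A single-point energy on the same geometry yields a 94.6 kcal/mol barrier in electronic energy above the minimum at the reactant end of the path at ωB97M-V/def2-TZVP//B3LYP-D3(BJ)/def2-SVP in the gas phase.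

I go on to the product end. I look again at C7 and its two partners, the nitrogen it takes and the carbon it lets go. On that side of the path, at 96% of the stretch of the path in which the bonds change the electronic energy at B3LYP-D3(BJ)/def2-SVP in the gas phase is 83.5 kcal/mol above the minimum at the reactant end of the path, with C7-N5 at 1.47 Å (bond order 0.90), C7-C3 at 2.12 Å (0.07).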